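What is "the barrier" of the step `C[C:7]1=[N+:4]([O-:6])CCC1.C/[CH:8]=[CH:9]\C(F)(F)F>>C[C@@:7]12CCC[N:4]1[O:6][C@H:8](C)[C@@H:9]2C(F)(F)F`, and which numbers can be quoted for its one saddle point?

Two bonds have to be made, C7-C9 and O6-C8. C7-N4 drops to a single bond, and C9-C8 drops to a single bond. On the left, N4 carries the positive formal charge and O6 the negative one; on the right, both charges are gone. C7 bears a methyl group and belongs to the ring that holds N4. C8 bears a methyl group and C9 the trifluoromethyl group. A new ring closes through C7, N4, O6, C8 and C9, and the product is the bicycle `C[C@H]1ON2CCC[C@@]2(C)[C@H]1C(F)(F)F`. The step drawn here, read from left to right, is a 1,3-dipolar cycloaddition of a nitrone to an alkene. The transition state on this path has the endo shape.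

Three things are open. From which zero is the climb counted? How far does the figure move when the method changes on the same geometries? What does a surrounding medium do to it?

A number needs a stated convention. The setting, unless another is named: electronic energy, ωB97M-V/def2-TZVP//B3LYP-D3(BJ)/def2-SVP, the gas phase, with a barrier measured from the separated molecules. The climb to the saddle point then comes out as a 9.9 kcal/mol barrier at ωB97M-V/def2-TZVP//B3LYP-D3(BJ)/def2-SVP in the gas phase, in electronic energy, above the separated molecules.

The separated molecules are one starting point. The two partners also form a complex, a minimum at the reactant end of the path, and that minimum is a starting point of its own. It gives the same saddle point an 18.5 kcal/mol barrier at ωB97M-V/def2-TZVP//B3LYP-D3(BJ)/def2-SVP in the gas phase, in electronic energy, above the complex of the two partners. The distance between the two zeros can also be stated directly. Counted from the complex of the two partners the barrier in electronic energy at B3LYP-D3(BJ)/def2-SVP in the gas phase is 12.1 kcal/mol higher than counted from the separated molecules. One caution: in a basis of this size each partner borrows the other's basis functions once the two are close, which lowers the complex and the transition state by a few kcal/mol against the separated molecules (basis-set superposition).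

Now the geometries stay fixed and only the energy method changes. On the geometries optimised at B3LYP-D3(BJ)/def2-SVP, the saddle point's and those of the minima on both sides, the barrier in electronic energy above the separated molecules in the gas phase comes to 4.2 kcal/mol at B3LYP-D3(BJ)/def2-SVP, 15.0 kcal/mol at B3LYP/6-31G(d), 4.4 kcal/mol at B3LYP-D3(BJ)/6-31G(d), 10.4 kcal/mol at ωB97X-D/6-311+G(d,p) and 9.9 kcal/mol at ωB97M-V/def2-TZVP. Each entry can also be set against the level of the geometry itself. Going from B3LYP-D3(BJ)/def2-SVP to B3LYP/6-31G(d)//B3LYP-D3(BJ)/def2-SVP, in electronic energy in the gas phase, raises the barrier, counted from the separated molecules, by 10.8 kcal/mol. The next comparison keeps that basis set. Going from B3LYP-D3(BJ)/def2-SVP to B3LYP-D3(BJ)/6-31G(d)//B3LYP-D3(BJ)/def2-SVP, in electronic energy in the gas phase, moves the barrier, counted from the separated molecules, by 0.2 kcal/mol: the two values count as about the same. The third comparison brings in another functional and another basis set. Going from B3LYP-D3(BJ)/def2-SVP to ωB97X-D/6-311+G(d,p)//B3LYP-D3(BJ)/def2-SVP, in electronic energy in the gas phase, raises the barrier, counted from the separated molecules, by 6.2 kcal/mol.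

The surrounding medium comes last, with two continuum models for each of two solvents. At B3LYP-D3(BJ)/def2-SVP, in electronic energy, a conductor-like polarizable continuum model of acetonitrile in place of the gas phase raises the barrier, counted from the separated molecules, by 4.8 kcal/mol. Beside that, at B3LYP-D3(BJ)/def2-SVP, in electronic energy, the SMD (solvation model based on density) continuum model of acetonitrile in place of the gas phase raises the barrier, counted from the separated molecules, by 4.5 kcal/mol. The second solvent comes next. At B3LYP-D3(BJ)/def2-SVP, in electronic energy, a conductor-like polarizable continuum model of toluene in place of the gas phase raises the barrier, counted from the separated molecules, by 2.5 kcal/mol. Its other model stands beside it: at B3LYP-D3(BJ)/def2-SVP, in electronic energy, the SMD (solvation model based on density) continuum model of toluene in place of the gas phase raises the barrier, counted from the separated molecules, by 3.2 kcal/mol.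

Where does the step lead? The step shows a -18.4 kcal/mol reaction energy at ωB97M-V/def2-TZVP//B3LYP-D3(BJ)/def2-SVP in the gas phase, in electronic energy, between the minima at the two ends of the path. The path shows a -11.4 kcal/mol reaction energy at B3LYP-D3(BJ)/def2-SVP in the gas phase, in electronic energy, between the minima at the two ends of the path.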